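Look with me at a forecast made blind. The forecaster could see the structures, the bonds that change, the level, the medium and what was asked. It could see no number from the calculation, neither an energy nor a distance. You start where it started, with the drawing. Here is the reaction: `CC[C:8]#[N+:7][N-:6]C.COC[C:1](C)=[CH2:4]>>CC[C:8]1=[N:7][N:6](C)[C@:1](C)(COC)[CH2:4]1`.

The step drawn here, read from left to right, is a 1,3-dipolar cycloaddition of a nitrile imine to an alkene. Partner A is `CC[C:8]#[N+:7][N-:6]C`, which bears N6, N7 and C8, and partner B is `[CH2:4]=[C:1](C)COC`, which bears C1 and C4.

What can you read off the drawing? In partner A, N7 stands in the middle of the chain, C8 carries the ethyl group and N6 carries the methyl group. In partner B, C4 is the methylene end of the double bond, and C1 carries a methyl group and the methoxymethyl group. Two bonds form, C8-C4 and N6-C1. The atoms C8, N7, N6, C1 and C4 end up in a ring of five atoms. In the drawn product C8-N7 is a double bond, and C4-C1 and N7-N6 are single bonds.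

What would someone make of this with no computer at hand? The forecaster reasoned that the alkyl and alkoxymethyl groups would leave neither partner strongly polarized. It thought the two substituents on C1 would push the barrier up somewhat as that carbon pyramidalizes.

Which forming bond should be the shorter one at the saddle point? The forecaster reasoned that C8 would carry the larger orbital coefficient of the dipole. It thought C4 would be the open end of the alkene. It expected C8-C4 to be the shorter forming bond for those two reasons. It expected N6-C1 to be longer, because the nitrogen end would be less nucleophilic and C1 would be substituted.

And where along the path should the saddle point lie? The forecaster reasoned that two pi bonds would be traded for two sigma bonds and a ring, with a large release of energy. It concluded that the transition state would come early, with both forming bonds still long.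

Now you open the calculation. What sort of path does it hold? The path runs in one stage, with a single imaginary frequency of 296i cm-1 at the saddle point.

How high is the climb? Fix the terms before you read any energy: the level is ωB97M-V/def2-TZVP//B3LYP-D3(BJ)/def2-SVP in the gas phase, the energies are given in electronic energy and a barrier is counted from the separated molecules, unless something else is named. The calculation gives a barrier that comes to 5.5 kcal/mol in electronic energy above the separated molecules at ωB97M-V/def2-TZVP//B3LYP-D3(BJ)/def2-SVP in the gas phase. The blind forecast of 15.0 kcal/mol for the barrier in electronic energy above the separated molecules at ωB97M-V/def2-TZVP//B3LYP-D3(BJ)/def2-SVP in the gas phase proved 9.5 kcal/mol too high.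

What goes into that climb? Reaching the saddle point costs each partner energy. The electronic distortion energy of partner A at B3LYP-D3(BJ)/def2-SVP in the gas phase, 10.0 kcal/mol, is larger than that of partner B, 4.3 kcal/mol. Against those costs stands an electronic interaction energy of -12.7 kcal/mol between the two distorted partners at the transition state at B3LYP-D3(BJ)/def2-SVP in the gas phase. Which pair of frontier orbitals sits nearer in energy? The gap from the HOMO of partner B to the LUMO of partner A at B3LYP-D3(BJ)/def2-SVP, 6.8 eV, is larger than the gap from the HOMO of partner A to the LUMO of partner B at B3LYP-D3(BJ)/def2-SVP, 5.9 eV.

Now the two bonds that form. The optimised structure has C8-C4 at 2.32 Å at the transition state. The forecast of 2.20 Å for C8-C4 proved 0.12 Å too short, which counts as a hit. The other forming bond comes in with N6-C1 at 2.50 Å. The forecast of 2.50 Å for N6-C1 proved exactly right, which counts as a hit. For scale, take C8-C4 at 1.51 Å at the product end of the path and N6-C1 at 1.49 Å. In the motion across the saddle point, of the stretching of the two forming bonds in the imaginary mode, C8-C4 makes up 72%.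

One more convention comes in here: the charges are IAO charges and the bond orders are of Wiberg's kind, in the IAO basis, at B3LYP-D3(BJ)/def2-SVP. How far have the bonds come? The saddle point carries a bond order of 0.24 for C8-C4 at the transition state and a bond order of 0.17 for N6-C1. The bonds already present in the partners show a bond order of 2.08 for C8-N7, a bond order of 1.66 for C4-C1 and a bond order of 1.44 for N7-N6. On the scale of the whole path, C8-C4 stands at 24% of its change in bond order, and N6-C1 stands at 18% of its change in bond order. On average the two forming bonds stand at 21% of their change in bond order. Where, then, does the saddle point lie? The blind forecast that the transition state would be early holds: the saddle point is early.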